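`C[CH:5]([C:9](=O)CO)[CH:7]=[CH2:3]`

A methyl group, one hydrogen, the ketone carbon C9 and the alkene carbon C7 all sit on C5 of the starting material, `C[CH:5]([C:9](=O)CO)[CH:7]=[CH2:3]`. C5 is a branch point, with the carbonyl on one side and the vinyl group on the other. The step takes this open-chain hydroxy ketone to its isomer `C[CH:5]1[CH2:3][CH:7]1[C:9](=O)CO`. By its class are meant the steps of two public data sets, computed anew, that share its pattern of bonds formed, broken and changed in order between the same elements.

Both structures are neutral. C9 carries the carbonyl oxygen and a hydroxymethyl group, and both stay on it through the step. The hydroxyl oxygen stands one carbon away from C9 and takes no part in the bond changes. C7 is the inner carbon of the alkene and bears one hydrogen. C3 is the outer carbon, a methylene end with two hydrogens and nothing else on it. The carbon-carbon bond that joins the branch carbon to the inner alkene carbon is there on both sides of the arrow.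

Two bonds form and one breaks, and the alkene gives up its double bond. C5-C9 breaks, so the ketone unit leaves the branch carbon. C7-C9 forms, so that unit, with its hydroxymethyl group intact, now stands on the neighbouring carbon. C5-C3 forms, joining the branch carbon to the methylene end. C7-C3 drops to a single bond.

What is new in the product is a three-membered ring, a cyclopropane made of C3, C5 and C7. C5 bears the methyl group and one hydrogen, C7 bears the ketone unit and one hydrogen, and C3 is a ring methylene.

Counted from the minimum at the reactant end of the path: electronic energies, gas phase, geometries from B3LYP-D3(BJ)/def2-SVP throughout. This step's barrier is 77.5 kcal/mol at M06-2X/def2-TZVP and 79.0 kcal/mol at ωB97M-V/def2-TZVP: it moves by +1.5 kcal/mol. Of its class 256 steps are computed alike: for them that move has a median of +0.8 kcal/mol, and eight of ten lie between -0.4 kcal/mol and +2.1 kcal/mol: this step lies inside that span. What to allow for on a next step of this class computed alike: 1.3 kcal/mol around the barrier at M06-2X/def2-TZVP with the class's median added, as in eight of ten or more of these steps. For this step too the sum came within the allowance: 78.3 kcal/mol, 0.7 kcal/mol from its barrier at ωB97M-V/def2-TZVP; taken as it is, the barrier at M06-2X/def2-TZVP misses that at ωB97M-V/def2-TZVP by 1.5 kcal/mol; this step is itself among the 256 steps counted.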